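Question: which bonds change in this step, how far is its barrier corrected, and what margin does that leave for a further reaction?

The structures of `N#CC[C:9]#[N+:4][S-:5].CC[CH:2]=[C:8](C)C>>CC[C@H:2]1[S:5][N:4]=[C:9](CC#N)[C:8]1(C)C` carry a cyanomethyl group on C9 and, at the alkene, an ethyl group and one hydrogen on C2 and two methyl groups on C8.

As drawn, from left to right, this step is a 1,3-dipolar cycloaddition of a nitrile sulfide to an alkene.

The nitrile sulfide `N#CC[C:9]#[N+:4][S-:5]` has a reacting chain of three atoms: C9 is bound to N4 by a triple bond, and N4 is bound to S5 by a single bond. N4 carries the formal positive charge and S5 the formal negative charge. The methylene carbon of the cyanomethyl group stands between C9 and a cyano group. The alkene `CC[CH:2]=[C:8](C)C` has its double bond between C8 and C2, with three carbon substituents on that bond and one hydrogen.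

Two bonds form. C9-C8 joins the carbon end of the chain to the alkene carbon with the two methyl groups, and S5-C2 joins the sulfur end to the alkene carbon with the ethyl group. In the same step, C9-N4 drops to a double bond and C8-C2 drops to a single bond. The cyano group, the ethyl group and the two methyl groups stand outside these changes, and every atom of the two reactants is found in the product.

The product `CC[C@H:2]1[S:5][N:4]=[C:9](CC#N)[C:8]1(C)C` contains a new five-membered ring with sulfur and nitrogen side by side. In it, C9 bears the cyanomethyl group and a double bond to N4, C8 bears its two methyl groups and two ring bonds to carbon, C2 bears the ethyl group, its hydrogen and the sulfur, and N4 and S5 carry no formal charge.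

B3LYP-D3(BJ)/def2-SVP for energies, geometries and harmonic frequencies alike, ideal gases at 298.15 K and 1 atm each; in this class two molecules meet at the saddle point, and barriers count from the separated molecules. A Gibbs free energy of activation adds to the electronic barrier the changes in zero-point energy, thermal enthalpy and, times minus the temperature, entropy. The barrier goes from 3.8 kcal/mol in electronic energy to 18.3 kcal/mol in free energy: by +14.5 kcal/mol. Two molecules become one unit at the saddle point, so free motion turns into vibration: the entropy term alone comes to +14.1 kcal/mol. 491 reactions of the class are counted: their median correction is +13.3 kcal/mol, and four of five run from +12.2 kcal/mol to +14.8 kcal/mol; here it lies inside that range. A margin of 1.5 kcal/mol around the electronic barrier plus 13.3 kcal/mol took in at least four in five of these reactions: keep it for a further reaction. 3.8 kcal/mol plus 13.3 kcal/mol makes 17.1 kcal/mol; computed: 18.3 kcal/mol; the gap, 1.2 kcal/mol, lies inside the margin.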